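`CO[C@@:6]1(c2ccncc2)[CH:1]=[CH:3][C:2]1=O`

The reacting atoms of this case sit in a small ring, and the drawn structures name each of their neighbours. In the reactant, C6 is a ring carbon that bears a methoxy group and a pyridine ring, joined through the carbon opposite the pyridine nitrogen. The ring neighbours of C6 are C1 and C2. C2 carries the carbonyl oxygen. C1 and C3 each carry one hydrogen and share the double bond of the ring, and the bond from C3 to C2 closes the four-membered ring. The step as drawn is `CO[C@@:6]1(c2ccncc2)[CH:1]=[CH:3][C:2]1=O>>CO/[C:6](c1ccncc1)=[CH:1]/[CH:3]=[C:2]=O`. The step drawn here, read from left to right, is an electrocyclic ring opening of a cyclobutenone to a vinylketene.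

Reading across the arrow, C2-C6 breaks, and the ring is open. C2-C3 rises to a double bond, C1-C6 rises to a double bond, and C3-C1 drops to a single bond. The methoxy group and the pyridine ring stay on C6. C2 keeps its oxygen and in the product carries two double bonds, one to that oxygen and one to C3.

The saddle point and the minima on both sides were optimised at B3LYP-D3(BJ)/def2-SVP, and four other levels enter as single points on those geometries. Three questions stand open. How high is the barrier at each level? What reaction energy does each level give? How far does each single point lie from the level of the optimisation?

For the energies, what follows is electronic energy at B3LYP-D3(BJ)/def2-SVP in the gas phase wherever nothing else is named, with each barrier counted from the minimum at the reactant end of the path. The level of the optimisation gives the ring opening a barrier of 19.8 kcal/mol in electronic energy above the minimum at the reactant end of the path at B3LYP-D3(BJ)/def2-SVP in the gas phase. Taking the single points one at a time, the first assigns the step a barrier of 18.7 kcal/mol in electronic energy above the minimum at the reactant end of the path at B3LYP-D3(BJ)/def2-TZVP//B3LYP-D3(BJ)/def2-SVP in the gas phase. The second brings a barrier of 22.5 kcal/mol in electronic energy above the minimum at the reactant end of the path at PBE0-D3(BJ)/def2-SVP//B3LYP-D3(BJ)/def2-SVP in the gas phase. The third brings a barrier of 25.7 kcal/mol in electronic energy above the minimum at the reactant end of the path at ωB97X-D/def2-SVP//B3LYP-D3(BJ)/def2-SVP in the gas phase. The fourth brings a barrier of 25.0 kcal/mol in electronic energy above the minimum at the reactant end of the path at M06-2X/6-31G(d)//B3LYP-D3(BJ)/def2-SVP in the gas phase.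

Now the two ends of the path. The level of the optimisation gives a reaction energy in electronic energy between the minima at the two ends of the path at B3LYP-D3(BJ)/def2-SVP in the gas phase that comes to -9.6 kcal/mol. The single points, in the same sequence, start with a reaction energy in electronic energy between the minima at the two ends of the path at B3LYP-D3(BJ)/def2-TZVP//B3LYP-D3(BJ)/def2-SVP in the gas phase that comes to -11.0 kcal/mol. Next comes a reaction energy in electronic energy between the minima at the two ends of the path at PBE0-D3(BJ)/def2-SVP//B3LYP-D3(BJ)/def2-SVP in the gas phase that comes to -5.4 kcal/mol. Then comes a reaction energy in electronic energy between the minima at the two ends of the path at ωB97X-D/def2-SVP//B3LYP-D3(BJ)/def2-SVP in the gas phase that comes to -4.8 kcal/mol. The sequence closes with a reaction energy in electronic energy between the minima at the two ends of the path at M06-2X/6-31G(d)//B3LYP-D3(BJ)/def2-SVP in the gas phase that comes to -5.5 kcal/mol.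

That leaves the third question, taken once more in the same sequence. Set against B3LYP-D3(BJ)/def2-SVP, B3LYP-D3(BJ)/def2-TZVP//B3LYP-D3(BJ)/def2-SVP lowers the barrier, counted from the minimum at the reactant end of the path, by 1.1 kcal/mol, both in electronic energy in the gas phase. Next, set against B3LYP-D3(BJ)/def2-SVP, PBE0-D3(BJ)/def2-SVP//B3LYP-D3(BJ)/def2-SVP raises the barrier, counted from the minimum at the reactant end of the path, by 2.6 kcal/mol, both in electronic energy in the gas phase. Then, set against B3LYP-D3(BJ)/def2-SVP, ωB97X-D/def2-SVP//B3LYP-D3(BJ)/def2-SVP raises the barrier, counted from the minimum at the reactant end of the path, by 5.9 kcal/mol, both in electronic energy in the gas phase. Finally, set against B3LYP-D3(BJ)/def2-SVP, M06-2X/6-31G(d)//B3LYP-D3(BJ)/def2-SVP raises the barrier, counted from the minimum at the reactant end of the path, by 5.1 kcal/mol, both in electronic energy in the gas phase.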